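`CC(C)C/[CH:3]=[CH:5]/[CH2:2][SiH:4](C)C`

A new bond Si4-C3 has to form and Si4-C2 has to break in `CC(C)C/[CH:3]=[CH:5]/[CH2:2][SiH:4](C)C>>CC(C)C[C@H:3]([CH:5]=[CH2:2])[SiH:4](C)C`. Silicon moves from C2 to C3, with C5 between them, while C2-C5 rises to a double bond and C5-C3 drops to a single bond. The second reaction is `C[SiH:4](C)[CH2:2]/[CH:5]=[CH:3]/C(=O)C(F)(F)F>>C[SiH:4](C)[C@H:3](C(=O)C(F)(F)F)[CH:5]=[CH2:2]`. Si4 carries two methyl groups and a hydrogen in both reactions, and the one change is the group on C3: isobutyl in one member, trifluoroacetyl in the other. C3 gains the bond to Si4. The varied group sits directly on that reacting atom.

What does this swap do to the barrier? Which of the two bonds at silicon responds, and what happens to the charges on the reacting atoms? For the energies, what follows is electronic energy at ωB97M-V/def2-TZVP on geometries from B3LYP-D3(BJ)/def2-SVP in the gas phase wherever nothing else is named, with each barrier counted from the reactant at its lowest located minimum. In the calculation, from the isobutyl member to the trifluoroacetyl member the barrier in electronic energy above the reactant at its lowest located minimum at ωB97M-V/def2-TZVP//B3LYP-D3(BJ)/def2-SVP in the gas phase goes down by 9.6 kcal/mol, from 48.9 kcal/mol to 39.3 kcal/mol.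

Next come the two transition states. A word on terms: charges are IAO charges and bond orders are Wiberg bond orders in the IAO basis, at B3LYP-D3(BJ)/def2-SVP. Along the path, the transition state is central in both members.

The group stands on C3, and the bond to look at next is the forming bond Si4-C3. The optimised structures show that Si4-C3 at the transition state of the isobutyl member, 2.36 Å, is shorter than that bond at the transition state of the trifluoroacetyl member, 2.41 Å. And the breaking bond Si4-C2? Here the calculation has it that Si4-C2 at the transition state of the trifluoroacetyl member, 2.56 Å, is longer than that bond at the transition state of the isobutyl member, 2.35 Å.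

How evenly do the two bonds change within each structure? Si4-C3 at the transition state of the isobutyl member, 2.36 Å, and Si4-C2, 2.35 Å, are about the same, and Si4-C2 is further along than Si4-C3 at the transition state of the isobutyl member. Si4-C2 at the transition state of the trifluoroacetyl member, 2.56 Å, is longer than Si4-C3, 2.41 Å, and at the transition state of the trifluoroacetyl member, Si4-C3 is less advanced than Si4-C2.

What sits on the reacting atoms? Start with the carbon that carries the change: the charge on C3 at the transition state of the trifluoroacetyl member, -0.34 e, is more negative than that at the transition state of the isobutyl member, -0.27 e. At the carbon that silicon leaves, the charge on C2 at the transition state of the isobutyl member, -0.48 e, is more negative than that at the transition state of the trifluoroacetyl member, -0.34 e. On silicon itself, the charge on Si4 at the transition state of the isobutyl member, 1.05 e, and that at the transition state of the trifluoroacetyl member, 1.06 e, are about the same.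

Where does the step end? Across the whole step, the reaction energy in electronic energy between the separate, relaxed molecules of the two sides at ωB97M-V/def2-TZVP//B3LYP-D3(BJ)/def2-SVP in the gas phase for the isobutyl member, 2.6 kcal/mol, and that for the trifluoroacetyl member, 2.7 kcal/mol, are about the same.

And the bond lengths at the transition state, set beside the barrier?

In this pair the lower barrier in electronic energy above the reactant at its lowest located minimum at ωB97M-V/def2-TZVP//B3LYP-D3(BJ)/def2-SVP in the gas phase goes with the longer Si4-C2 distance at the transition state.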